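`O=[C:7]=[CH2:5].C[C:6](F)=[C:4]=O`

Which bonds have to be made and broken among C4, C5, C6 and C7 in `O=[C:7]=[CH2:5].C[C:6](F)=[C:4]=O>>C[C@@:6]1(F)[C:7](=O)[CH2:5][C:4]1=O`?

As drawn, from left to right, this step is a [2+2] cycloaddition of two ketenes to a cyclobutane-1,3-dione.

Which molecules stand on the two sides? On the left is the parent ketene, with C7 as its central carbon and C5 as its methylene end. Beside it stands a second ketene, with C4 as its central carbon and C6 as its substituted end. On the right is one molecule, a four-membered carbon ring carrying two ketone groups.

What is new on the product side? Two bonds form, C5-C4 and C7-C6. Each of them joins the end carbon of one ketene to the central carbon of the other.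

What is gone from the left side? C5-C7 drops to a single bond, and C6-C4 drops to a single bond. These are the carbon-carbon double bonds of the two ketenes, one in each molecule.

What sits at the reacting atoms? C5 carries two hydrogens, and C6 carries a methyl group and a fluorine atom.

Both reaction energies are differences between the separate, relaxed molecules of the two sides, product side less reactant side; the level is B3LYP-D3(BJ)/def2-SVP in the gas phase, for geometries and harmonic frequencies too; the class is one in which two molecules become one. This step's reaction energy is -34.6 kcal/mol in electronic energy and -30.6 kcal/mol with zero-point energy: a correction of +4.0 kcal/mol. Zero-point energy is what vibrations hold even at absolute zero; one molecule made from two has more vibrations than the two had together. Leaving the class aside and counting all 22,029 computed steps in which two molecules become one, none larger than 28 non-hydrogen atoms, +4.5 kcal/mol is the median correction, and from +3.4 kcal/mol to +5.6 kcal/mol lie four in five; without a class to go by, the estimate is the electronic reaction energy plus 4.5 kcal/mol, give or take 1.1 kcal/mol. That count is mostly of cycloadditions, though, and a whole class of any kind can lie outside its margin. +3.4 kcal/mol is the median correction of 52 counted steps of this one class; four in five of them lie from +3.2 kcal/mol to +3.7 kcal/mol; this step lies over that range. The class's rule gives a further step's reaction energy with zero-point energy as its electronic reaction energy plus 3.4 kcal/mol, give or take 0.3 kcal/mol, that range's farthest reach from its median; what the margin covers is the correction's spread, not the error of a reaction energy. Worked on this step, the rule by the count of molecules gives -30.1 kcal/mol; computed: -30.6 kcal/mol; 0.5 kcal/mol apart, inside the count's margin of 1.1 kcal/mol. By the class's median, -34.6 kcal/mol plus 3.4 kcal/mol, the estimate for this step is -31.2 kcal/mol: a gap of 0.6 kcal/mol to the computed -30.6 kcal/mol, outside the class's margin of 0.3 kcal/mol; of the two the rule by the count of molecules lands nearer.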